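Let us put on the board what the forecaster could see, and what not. It had the two drawn structures, the reactant `[H]/N=[C:1]1\[CH2:9][C:3]1(OC)[CH2:2]C` and the product `[H]/N=[C:1](/[C:3](OC)=[CH2:9])[CH2:2]C`, the list of bonds that change, and the method. It had no number from the calculation.

We read the drawings ourselves. In the reactant C1, C9 and C3 make a three-membered ring. C1 carries the imine nitrogen. C3 carries a methoxy group and an ethyl group, and C2 is the ethyl carbon attached to C3. In the product the ring is gone. C2-C3 breaks, C1-C9 breaks, C2-C1 forms, and C3-C9 rises to a double bond. The link between C1 and C3 is drawn on both sides. The reacting atoms C1, C2, C3 and C9 form a ring of four atoms at the transition state.

Now the reasoning from the structures alone. The forecaster pictured the opening of the ring coupled to a shift of the ethyl group from one ring carbon to its neighbour. It reasoned that the imine nitrogen could take up the electron density released at one carbon, and that the methoxy oxygen could support positive character at the other. The forecaster judged the product to be considerably more stable than the reactant, so that the transition state should not be late. It argued that a small ring must open and an alkyl group must bridge two carbons, and that alkyl groups should migrate less readily than hydrogen or aryl, so it expected a real but reachable barrier. The migrating carbon was expected to sit roughly bridged between its old and new partners, with the old contact expected to be slightly the shorter of the two. Weighing the energy release against the demanding bridge, the forecaster concluded that the transition state would be central.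

We turn to the saddle point. Its geometry shows C2-C3 at 1.97 Å and C1-C9 at 2.45 Å and C2-C1 at 2.13 Å at the transition state. On the two breaking bonds: C2-C3 at the transition state, 1.97 Å, is shorter than C1-C9, 2.45 Å. For what follows, by bond order is meant the Wiberg bond order in the IAO basis, by charge the IAO charge, at B3LYP-D3(BJ)/def2-SVP on the data set's geometries. The migrating carbon has a bond order of 0.45 for C2-C3 at the transition state and a bond order of 0.33 for C2-C1. The ring bond shows a bond order of 0.25 for C1-C9, and the methylene link has a bond order of 1.31 for C3-C9. On how far each has come: C2-C3 stands at 54% of its change in bond order, and C2-C1 stands at 33% of its change in bond order. For the ring bond, C1-C9 stands at 75% of its change in bond order. At the transition state, C1-C9 is further along than C2-C3, and C1-C9 is further along than C2-C1 at the transition state. Over the set, on average the three forming and breaking bonds stand at 54% of their change in bond order at the transition state. The charges at the ring carbons are worth a look: the calculation gives a charge of -0.57 e on C9, a charge of 0.21 e on C1 and a charge of 0.24 e on C3.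

How high does this saddle point stand? A word on conventions: energies are given in electronic energy at B3LYP-D3/TZVP in the gas phase, unless something else is named, and a barrier is counted from the reactant as the data set optimised it on its own. The saddle point and the energies, at B3LYP-D3/TZVP, come from the RGD1 data set, which assigned the saddle point to this reaction with a trained classifier and reports no path followed from it at a DFT level; ours, on the data set's geometries, are the bond orders and charges, at B3LYP-D3(BJ)/def2-SVP. The data set lists this step in the opposite direction: the side told here as the reactant is the one that it lists as the product, and the barrier told here is counted from the data set's own energies of the saddle point and of that side. The calculation gives a barrier of 72.2 kcal/mol in electronic energy at B3LYP-D3/TZVP in the gas phase (above the reactant as the data set optimised it on its own). For the two sides it gives a reaction energy of -26.3 kcal/mol in electronic energy at B3LYP-D3/TZVP in the gas phase (between the molecules of the two sides, each as the data set optimised it on its own). For the way back we have a reverse barrier in electronic energy at B3LYP-D3/TZVP in the gas phase (above the product as the data set optimised it on its own) that comes to 98.5 kcal/mol.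

Now we go down the board item by item. On the old bond of the migrating carbon: the blind forecast of 1.95 Å for C2-C3 at the transition state came out 0.02 Å too short, which counts as a hit. On its new bond: the forecast of 2.05 Å for C2-C1 came out 0.08 Å too short, which counts as a hit. On the position of the saddle point: the blind forecast that the transition state would be central holds: the saddle point is central. On the barrier: the blind forecast of 35.0 kcal/mol for the barrier in electronic energy at B3LYP-D3/TZVP in the gas phase (above the reactant as the data set optimised it on its own) came out 37.2 kcal/mol too low.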